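Question: for the addition of `[CH2:6]=[N+:8]([O-:9])C1CC1` to `C/[CH:3]=[CH:4]/C=O` giving `C[C@H]1ON(C2CC2)C[C@@H]1C=O`, how high is the barrier, how long are the two forming bonds at the saddle point, and where along the change does the transition state lie?

The forecaster thought at once of a cycloaddition that closes a ring in one go. To name the molecules, partner A is `[CH2:6]=[N+:8]([O-:9])C1CC1`, which bears C6, N8 and O9, and partner B is `C/[CH:3]=[CH:4]/C=O`, which bears C3 and C4. As drawn, C6-C4 forms and O9-C3 forms, and the product holds a ring of five atoms made of C3, C4, C6, N8 and O9. C4 carries the formyl group and C3 carries the methyl group.

The forecaster reasoned that the formyl group would pull electron density out of the alkene and bring its empty orbital down. It reasoned that the filled orbital of the other molecule would therefore be the main giver of electrons. The carbon end C6 was expected to bind to C4 ahead of the oxygen end, and O9-C3 was expected to trail. The forecaster argued that the methyl group on C3 would hold back attack at that carbon by giving electron density. From this it expected the carbon-carbon distance at the saddle point to be the shorter of the two and the carbon-oxygen distance the longer. For the barrier, the forecaster assumed that the two molecules would first sit in a complex whose binding would have to be given up on the way to the saddle point. The cyclopropyl group on nitrogen was expected to add no penalty. The forecaster judged that the transition state would be central, since it pictured a good deal of bonding at C6-C4 already there.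

Now the calculation, beginning with geometry. The reacting atoms form a ring of five atoms at the transition state, in the exo arrangement, with the formyl group s-trans to the reacting C3-C4 double bond. The optimised saddle point has C6-C4 at 2.24 Å at the transition state. The forecast of 2.20 Å for C6-C4 came out 0.04 Å too short, which counts as a hit. The other new contact is found with O9-C3 at 1.96 Å. On this second distance, the forecast of 2.50 Å for O9-C3 came out 0.54 Å too long. At the far end the ring shows C6-C4 at 1.55 Å at the product end of the path and O9-C3 at 1.44 Å.

The next question is how far the bonding has come. A word on definitions: the charges are IAO charges and the bond orders are of Wiberg's kind, in the IAO basis, at B3LYP-D3(BJ)/def2-SVP. By that count, C6-C4 has made 36% of its change in bond order at the transition state, and O9-C3 has made 45% of its change in bond order. The guess that C6-C4 would run ahead of O9-C3 and be the shorter contact does not hold. In the computed bond orders, the two forming bonds have made 41% of their change in bond order on average. The blind forecast that the transition state would be central holds: the transition state is central.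

The energy remains. As convention, the level is ωB97M-V/def2-TZVP//B3LYP-D3(BJ)/def2-SVP in the gas phase and the energies are given in electronic energy with zero-point energy, unless something else is named; a barrier is counted from the complex of the two partners. The ring closure comes with a -19.9 kcal/mol reaction energy in electronic energy with zero-point energy between the minima at the two ends of the path at ωB97M-V/def2-TZVP//B3LYP-D3(BJ)/def2-SVP in the gas phase. The climb to the saddle point comes out as a barrier of 17.3 kcal/mol in electronic energy with zero-point energy above the complex of the two partners at ωB97M-V/def2-TZVP//B3LYP-D3(BJ)/def2-SVP in the gas phase. As to that height, the blind forecast of 15.0 kcal/mol for the barrier in electronic energy with zero-point energy above the complex of the two partners at ωB97M-V/def2-TZVP//B3LYP-D3(BJ)/def2-SVP in the gas phase came out 2.3 kcal/mol too low.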